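What did the forecaster have to go on? Only the drawing, `C[CH2:7][CH2:3][N:5](O)[N:9]=[O:8]>>O[N:5]=[CH2:3].C[CH2:7][N:9]=[O:8]`, the list of bonds that change, and the method to be used. No energy, no distance and no bond order lay before it. The drawing itself says this: in `C[CH2:7][CH2:3][N:5](O)[N:9]=[O:8]` the nitrogen N5 carries a hydroxyl group, the nitroso nitrogen N9 and the carbon C3, and C3 is joined to C7. On the product side stand `[CH2:3]=[N:5]O` and `C[CH2:7][N:9]=[O:8]`. C3-C7 breaks, N5-N9 breaks, and C7-N9 forms. C3-N5 rises to a double bond.

How would one get from there to numbers? The forecaster pictured N9, N5, C3 and C7 tied into a four-membered array, with the nitroso group passing from nitrogen to carbon while the chain is cleaved. It reasoned that such a geometry would give poor overlap between the migrating nitrogen and the carbon that receives it. It argued that the carbon-carbon bond should offer nothing to ease its own cleavage. The forecaster thought the hydroxyl group on N5 would help the developing double bond, and it thought the bond from N5 to the nitroso group would be weak to begin with. The barrier was expected to lie beyond that of ordinary pericyclic steps. For the geometry, the forecaster expected N5-N9 to be stretched past its normal length and C7-N9 to be still long. With bonds partly broken and partly made in balance, the transition state should sit in the middle of the path.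

What has to be known to test this? To begin with, where the atoms stand at the saddle point. The optimised reactant has an N5-N9 distance of 1.31 Å at the reactant end of the path, and at the top of the path the calculation finds an N5-N9 distance of 1.97 Å at the transition state. The forecast of 1.95 Å for N5-N9 was 0.02 Å too short, which counts as a hit. And the bond to be made? The same structure shows a C7-N9 distance of 2.27 Å, against a C7-N9 distance of 1.48 Å at the product end of the path. On that distance, the blind forecast of 2.15 Å for C7-N9 at the transition state was 0.12 Å too short, which counts as a hit. The carbon-carbon bond goes from a C3-C7 distance of 1.53 Å at the reactant end of the path to a C3-C7 distance of 2.22 Å at the transition state.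

Lengths alone do not tell how far each bond has come. One convention is needed here: by bond order is meant the Wiberg bond order in the IAO basis, by charge the IAO charge, at B3LYP-D3(BJ)/def2-SVP. On that scale, N5-N9 stands at 69% of its change in bond order at the transition state, and C3-C7 stands at 60% of its change in bond order. For the new bond, C7-N9 stands at 34% of its change in bond order. Averaged, the three forming and breaking bonds have made 55% of their change in bond order on average. As to the place of the saddle point on the path, the blind forecast that the transition state would be central holds: the saddle point is central.

How high is the climb? A word on the bookkeeping comes before the answer: what follows is electronic energy at M06-2X/def2-TZVP on geometries from B3LYP-D3(BJ)/def2-SVP in the gas phase wherever nothing else is named, with each barrier counted from the minimum at the reactant end of the path. The step comes out with a barrier of 77.4 kcal/mol in electronic energy above the minimum at the reactant end of the path at M06-2X/def2-TZVP//B3LYP-D3(BJ)/def2-SVP in the gas phase. The blind forecast of 49.0 kcal/mol for the barrier in electronic energy above the minimum at the reactant end of the path at M06-2X/def2-TZVP//B3LYP-D3(BJ)/def2-SVP in the gas phase was 28.4 kcal/mol too low.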